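Which bonds have to be made and broken between the labelled atoms of `FC(F)(F)[C:9]#[N+:1][O-:2].C[C:8](C)=[N:7]C(F)(F)F>>C[C:8]1(C)[O:2][N:1]=[C:9](C(F)(F)F)[N:7]1C(F)(F)F`, and what sits at those atoms on each side?

The step drawn here, read from left to right, is a 1,3-dipolar cycloaddition of a nitrile oxide to an imine.

C9-N7 and O2-C8 are the two new bonds, each drawn as a single bond on the product side. No pair of bonded atoms comes fully apart; what is given up lies within multiple bonds. C9-N1 is a triple bond on the left and a double bond on the right, and N7-C8 drops to a single bond.

The left side holds two molecules. In the nitrile oxide the atoms run C9, N1, O2 in a chain: C9 carries a trifluoromethyl group, N1 bears a formal positive charge, and O2, at the end of the chain, bears a formal negative charge. In the imine, C8 carries two methyl groups and N7 carries a trifluoromethyl group of its own.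

The right side is one molecule with no formal charges, a ring of five atoms in the order O2, N1, C9, N7, C8. C8 there has four single bonds, to O2, to N7 and to its two methyl groups. C9 is bonded to N1, to N7 and to its trifluoromethyl group. N7 has three single bonds, to C9, to C8 and to its trifluoromethyl group.

One set of geometries, optimised at B3LYP-D3(BJ)/def2-SVP, serves both levels; by reaction energy is meant the difference between the separate, relaxed molecules of the two sides; the comparison is of electronic energies in the gas phase.

At B3LYP-D3(BJ)/def2-SVP this step's reaction energy is -41.6 kcal/mol; at ωB97M-V/def2-TZVP it is -45.7 kcal/mol, a shift of -4.1 kcal/mol.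

Over 74 counted steps of this class, the same change of level shifts the reaction energy by -4.7 kcal/mol in the median, by -6.1 kcal/mol to -3.9 kcal/mol in eight of ten; this step is among those counted and lies inside that span.

For a further step of this class, the estimate of the reaction energy at ωB97M-V/def2-TZVP is the value at B3LYP-D3(BJ)/def2-SVP less 4.7 kcal/mol, allowing 1.4 kcal/mol, that span's farthest reach from its median; the margin is on the shift between the two levels alone, not on how accurate either level is.

This step by the rule: -41.6 kcal/mol less 4.7 kcal/mol comes to -46.3 kcal/mol, where ωB97M-V/def2-TZVP gives -45.7 kcal/mol, a gap of 0.6 kcal/mol, inside the margin.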